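`CC(=O)/[CH:2]=[N+:9](/C)[O-:6].FC(F)(F)[C:7]#[C:3]C(F)(F)F`

Start with the ring of atoms in which the bonds change: at the saddle point it has five atoms, C2, N9, O6, C3 and C7, and the reaction that brings them into it is, as drawn, `CC(=O)/[CH:2]=[N+:9](/C)[O-:6].FC(F)(F)[C:7]#[C:3]C(F)(F)F>>CC(=O)[C@@H:2]1[N:9](C)[O:6][C:3](C(F)(F)F)=[C:7]1C(F)(F)F`. As drawn, from left to right, this step is a 1,3-dipolar cycloaddition of a nitrone to an alkyne.

Notes to self, one partner at a time. The nitrone is `CC(=O)/[CH:2]=[N+:9](/C)[O-:6]`. Its reacting atoms run C2, N9, O6 in a chain. C2 is double-bonded to N9, N9 carries the positive formal charge, and O6, bonded to N9 alone, carries the negative one. What sits on these atoms: C2 bears one hydrogen and an acetyl group, so the carbonyl carbon is directly attached to a reacting atom, and N9 bears a methyl group. O6 bears nothing else.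

The alkyne is `FC(F)(F)[C:7]#[C:3]C(F)(F)F`. C7 and C3 are joined by the triple bond, and each of them bears a trifluoromethyl group. The two ends of this molecule carry the same group, so the alkyne as drawn is symmetric, and C7 and C3 differ by their labels alone, until the nitrone's two ends meet them.

Now the bond changes, read off the two sides of the arrow. Two bonds form: C2-C7 joins the carbon end of the nitrone to one alkyne carbon, and O6-C3 joins the oxygen end to the other. C2-N9 drops to a single bond. C7-C3 drops to a double bond. The formal charges on N9 and O6 are gone on the product side, which is neutral as drawn.

The product is `CC(=O)[C@@H:2]1[N:9](C)[O:6][C:3](C(F)(F)F)=[C:7]1C(F)(F)F`, a five-membered ring running C2, N9, O6, C3, C7 and back to C2. Every substituent stays on its atom: the acetyl group and the hydrogen on C2, the methyl group on N9, a trifluoromethyl group on each of C3 and C7. C2 now has four different neighbours and is drawn with one defined configuration. The double bond of the ring lies between C3 and C7, with O6 on one of its carbons and C2 on the other.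

One shape word for the saddle point: it is s-trans, with the oxygen of the carbonyl group on C2 on the side of its bond to C2 away from the double bond C2-N9.

Counted from the complex of the two partners, the energies are electronic, at B3LYP-D3(BJ)/def2-SVP in the gas phase; how far a bond has come is measured by the share made of its change in Wiberg bond order from end to end of the path. This step's barrier is 10.0 kcal/mol and its reaction energy -43.8 kcal/mol. At the saddle point C2-C7 measures 2.28 Å (bond order 0.28) and O6-C3 measures 2.03 Å (bond order 0.34). 29%: so far, on the mean, the two forming bonds have come at the saddle point; over 258 steps of the class, computed alike, the median is 31%, and the middle eight tenths run from 28% to 33%: this step lies at the lower edge of that span, within a point of its end. These steps split at their median reaction energy, -43.2 kcal/mol: the more downhill half has its saddle points at a median of 29%, the other half at 32%: in this class the bonds have come less far at the saddle points of the more downhill steps; this step is of the more downhill half. Three classes, computed alike and ordered by their median reaction energies, each with that median and, behind it, the median of how far the bonds have come at its saddle points: this step's own class, 258 steps: -43.2 kcal/mol, 31%; 617 steps of the kind a hetero-Diels-Alder reaction of a diene with a heterodienophile: -15.4 kcal/mol, 43%; 81 steps of the kind a 1,5-electrocyclisation of a vinyldiazo compound to a 3H-pyrazole: -4.2 kcal/mol, 41%. On a next step of this step's class allow for 3 points to either side of the class's median: eight of ten or more of its steps lie within that; less far the more downhill that next step is. At the more reliable ωB97M-V/def2-TZVP the median reaction energy for the 1,5-electrocyclisation of a vinyldiazo compound to a 3H-pyrazole would be about -11 kcal/mol in place of -4.2 kcal/mol.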